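Here is the step on our board: `c1c(cccc1)Oc1cccc(c1)C(=O)N[C@H]1[C@@H]([C:7]([O-:9])=O)C=CS1.c1([CH2:6][Br:4])ccc(F)cc1>>O=C(c1cccc(Oc2ccccc2)c1)N[C@H]1[C@@H]([C:7](=O)[O:9][CH2:6]c2ccc(F)cc2)C=CS1.[Br-:4]`.

Let us read the groups around the reacting atoms. O9 carries the negative charge, and it sits on C7, which also bears a second oxygen. C7 hangs on a ring carbon of the substrate, and the neighbouring ring carbon carries the amide nitrogen. The substrate's ring has five members, with one sulfur atom and one carbon-carbon double bond. Further out, the amide carbonyl bears a benzene ring with a phenoxy group in the meta position. On the other partner, C6 is a methylene carbon holding Br4 and a benzene ring with fluorine in the para position.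

In kind, the step is an SN2 attack on an alkyl halide by a carboxylate.

Two bonds are at stake: O9-C6 forms and C6-Br4 breaks, and Br4 leaves as bromide. What do these bonds look like in the structures we have? The fluorobenzyl bromide shows C6-Br4 measuring 1.98 Å in the path's first minimum. The saddle point has lengths of 2.08 Å for O9-C6 and 2.48 Å for C6-Br4 at the saddle point. The product shows an O9-C6 separation of 1.47 Å at the path's end.

How far has each bond changed at the transition state? To answer that we note that GFN2-xTB provided charges and Wiberg bond orders. In the calculation, the transition state carries an O9-C6 bond order of 0.26 at the saddle point and a C6-Br4 bond order of 0.51. O9 also has its bond to C7, and for that pair the structure has a C7-O9 bond order of 1.45.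

Which partner gives electrons? The substrate has given up charge at the transition state, and the fluorobenzyl bromide has taken up charge at the saddle point.

Now we can ask how high this saddle point lies. A word on the energies: gas-phase electronic energy is meant, counted from the complex of both partners, unless said otherwise. The coordinates and energies were taken from OrbMol v2, which is a neural network potential. For this step the computation shows a barrier of 13.5 kcal/mol. The path started from one initial conformer. The potential was built to copy ωB97M-V with def2-TZVPD.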